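Start with the groups at the reacting atoms, and keep the drawing in front of you: `c1ccc([C:8](=[O:5])[N-:7][N+:1]#[C:4]c2ccoc2)cc1>>c1ccc(-[c:8]2[o:5][c:4](-c3ccoc3)[n:1][n:7]2)cc1`. As drawn, from left to right, this step is a ring closure of an N-acyl nitrile imine to a 1,3,4-oxadiazole. What sits on the carbon C8? You find a phenyl ring, the doubly bonded oxygen O5 and the nitrogen N7, so C8 is the carbonyl carbon of a benzoyl group. And at the other end of the chain? There C4 carries a furan ring, bonded through a ring carbon that has no bond to the furan oxygen, and C4 is triply bonded to N1. Neither C4 nor C8 bears a hydrogen. Now walk along the chain: O5, C8, N7, N1, C4, five atoms in a row, open at both ends. Where are the formal charges? N7 carries the minus charge and N1 the plus charge, side by side, and the molecule as a whole is neutral. Which bond is new? C4-O5 forms, and it joins the two ends of the chain. No bond breaks in this step. What happens to the bonds already there? C8-O5 drops to a single bond. N7-C8 gains double-bond character. C4-N1 gives up its triple bond and stays as a bond of the ring. The bond between the two nitrogens stands on both sides of the arrow. In the product you have a new five-membered ring, with one oxygen and two nitrogens among its atoms; C4 now bears the furan ring, O5 and N1, C8 bears the phenyl ring, O5 and N7, and the formal charges are gone. The geometries come from B3LYP-D3(BJ)/def2-SVP; the barriers, electronic energies in the gas phase, count from the reactant at its lowest located minimum. This step's barrier is 6.6 kcal/mol at B3LYP-D3(BJ)/def2-SVP and 5.9 kcal/mol at B3LYP-D3(BJ)/def2-TZVP: it moves by -0.7 kcal/mol. For that change the class's median is -0.2 kcal/mol over 97 steps computed alike; eight of ten lie between -0.9 kcal/mol and -0.1 kcal/mol; this step lies inside that span. The class's median move, -0.2 kcal/mol, is small: what counts on a next step of this class computed alike is the allowance: the barrier at B3LYP-D3(BJ)/def2-SVP with the median added came within 0.7 kcal/mol of the barrier at B3LYP-D3(BJ)/def2-TZVP in eight of ten or more of these steps. On this step itself 6.6 kcal/mol with the median added gives 6.4 kcal/mol, 0.5 kcal/mol from the 5.9 kcal/mol at B3LYP-D3(BJ)/def2-TZVP: within that allowance; without the median added the miss is 0.7 kcal/mol; this step is itself among the 97 steps counted.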